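Which bonds change in the step `CO[C:3]([CH:2]=[CH2:4])=[CH2:6].C[C:5](c1ccccc1)=[S:8]>>CO[C:3]1=[CH:2][CH2:4][S:8][C@:5](C)(c2ccccc2)[CH2:6]1`, and where does its barrier stand among the steps of its class? C6-C5 and C4-S8 have to be made, and these are the two bonds that form. As drawn, from left to right, this step is a hetero-Diels-Alder reaction of a diene with a thiocarbonyl compound. The diene is `[CH2:4]=[CH:2][C:3](=[CH2:6])OC`: C4 and C6 are its two methylene ends, C2 bears one hydrogen, and C3 bears the methoxy group. The thiocarbonyl compound is `C[C:5](=[S:8])c1ccccc1`: C5 bears a methyl group and a phenyl group and is double-bonded to S8. C5-S8 drops to a single bond, C6-C3 drops to a single bond and C2-C4 drops to a single bond, while C3-C2 rises to a double bond. At the saddle point the reacting atoms form a ring of six atoms, and the shape is endo, with the phenyl group as the reference group. The product `CO[C:3]1=[CH:2][CH2:4][S:8][C@:5](C)(c2ccccc2)[CH2:6]1` has a new ring of six atoms that holds S8 between C4 and C5. In it, C4 now bears S8, C6 now bears C5, and C5 bears methyl, phenyl, S8 and C6, as a stereocentre drawn in one configuration. Geometries from B3LYP-D3(BJ)/def2-SVP; on them electronic energies in the gas phase, barriers from the separated molecules. This step's barrier reads 4.5 kcal/mol at B3LYP-D3(BJ)/def2-SVP and 11.1 kcal/mol at ωB97M-V/def2-TZVP, a move by +6.6 kcal/mol. In its class the 148 steps computed alike have a median move of +6.1 kcal/mol; the middle eight tenths reach from +3.9 kcal/mol to +7.2 kcal/mol: this step lies inside that span. On a next step computed alike the B3LYP-D3(BJ)/def2-SVP barrier and the class's median together estimate the barrier that ωB97M-V/def2-TZVP would give, allowance 2.2 kcal/mol: eight of ten or more of the counted steps lay inside. This step's own barriers, 4.5 kcal/mol at B3LYP-D3(BJ)/def2-SVP and 11.1 kcal/mol at ωB97M-V/def2-TZVP, differ by 6.6 kcal/mol; adding the median gives 10.6 kcal/mol and leaves 0.5 kcal/mol: within the allowance. This step is one of the 148 steps counted.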